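`CC(C)([CH:2]=[O:1])[CH:8](N)[OH:6]`

Let me trace the ring in which everything changes. I go round it atom by atom: O1, C2, H8, C8, O6, H6, and back to O1. At the saddle point the reacting atoms form a ring of six atoms.

Now the molecule itself. The reactant is `CC(C)([CH:2]=[O:1])[CH:8](N)[OH:6]`. A quaternary carbon with two methyl groups carries two arms. One arm is the aldehyde group, C2 with O1. The other arm is C8, which bears an amino group, the hydrogen H8 and the hydroxyl group O6-H6.

The product is `CC(C)([CH2:2][OH:1])[C:8](N)=[O:6]`. I read off the changes. C8-H8 breaks. C2-H8 forms. That moves one hydrogen from carbon to carbon. O6-H6 breaks. O1-H6 forms. That moves the other hydrogen from oxygen to oxygen. C8-O6 rises to a double bond. C2-O1 drops to a single bond. The aldehyde arm ends as a primary alcohol and the other arm ends as a primary amide. Two bonds break and two bonds form, all in the same step.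

What does it cost to pass both hydrogens across? I need a convention before any energy: unless something else is named, an energy here is an electronic energy at B3LYP-D3(BJ)/def2-SVP in the gas phase, and a barrier is counted from the minimum at the reactant end of the path. The saddle point and the minima on both sides were optimised at B3LYP-D3(BJ)/def2-SVP. On these structures I find a barrier in electronic energy above the minimum at the reactant end of the path at B3LYP-D3(BJ)/def2-SVP in the gas phase that comes to 43.4 kcal/mol. And where does the path end? The two end minima are separated by a reaction energy in electronic energy between the minima at the two ends of the path at B3LYP-D3(BJ)/def2-SVP in the gas phase that comes to -19.0 kcal/mol.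

How much does that number depend on the level named beside it? I keep the geometries and take single points.

I begin with the same recipe minus its dispersion term. That yields a barrier in electronic energy above the minimum at the reactant end of the path at B3LYP/def2-SVP//B3LYP-D3(BJ)/def2-SVP in the gas phase that comes to 44.0 kcal/mol. What is the term's share? Here at B3LYP-D3(BJ)/def2-SVP, in electronic energy, the D3(BJ) dispersion term moves the barrier, counted from the minimum at the reactant end of the path, by 0.7 kcal/mol, which counts as about the same. For the reaction energy I note a reaction energy in electronic energy between the minima at the two ends of the path at B3LYP/def2-SVP//B3LYP-D3(BJ)/def2-SVP in the gas phase that comes to -19.1 kcal/mol.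

Next level in the row. The single points yield a barrier in electronic energy above the minimum at the reactant end of the path at M06-2X/def2-TZVP//B3LYP-D3(BJ)/def2-SVP in the gas phase that comes to 49.4 kcal/mol. As for the shift, going from B3LYP-D3(BJ)/def2-SVP to M06-2X/def2-TZVP//B3LYP-D3(BJ)/def2-SVP, in electronic energy in the gas phase, raises the barrier, counted from the minimum at the reactant end of the path, by 6.0 kcal/mol. The end minima are set apart by a reaction energy in electronic energy between the minima at the two ends of the path at M06-2X/def2-TZVP//B3LYP-D3(BJ)/def2-SVP in the gas phase that comes to -17.2 kcal/mol.

One level is left. I get a barrier in electronic energy above the minimum at the reactant end of the path at ωB97M-V/def2-TZVP//B3LYP-D3(BJ)/def2-SVP in the gas phase that comes to 48.7 kcal/mol. The reaction energy here is a reaction energy in electronic energy between the minima at the two ends of the path at ωB97M-V/def2-TZVP//B3LYP-D3(BJ)/def2-SVP in the gas phase that comes to -17.1 kcal/mol. Against the geometry's own level, going from B3LYP-D3(BJ)/def2-SVP to ωB97M-V/def2-TZVP//B3LYP-D3(BJ)/def2-SVP, in electronic energy in the gas phase, raises the barrier, counted from the minimum at the reactant end of the path, by 5.3 kcal/mol.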